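`C[c:9]1[n:3][n:6][cH:8][n:10][n:11]1.CS[CH:7]=[CH2:2]>>CS[C@H:7]1[C@:9]2(C)[N:3]=[N:6][C@@H:8]([N:10]=[N:11]2)[CH2:2]1`

`C[c:9]1[n:3][n:6][cH:8][n:10][n:11]1.[CH2:7]=[CH2:2]>>C[C@@:9]12[N:3]=[N:6][C@@H:8]([N:10]=[N:11]1)[CH2:2][CH2:7]2`

Each of the two reactions drawn here, read from left to right, is a Diels-Alder reaction of an azine with an alkene or allene.

The methylthio member and the hydrogen member share one azine: a tetrazine, a six-membered ring of four nitrogens and two carbons. Going round the ring: C9, N3, N6, C8, N10, N11. C9 carries a methyl group, C8 a hydrogen. The partner in each is an alkene with its double bond between C7 and C2, and C2 is a methylene end in both. Two bonds form in each reaction, C9-C7 and C8-C2, and nothing breaks as drawn, so the two alkene carbons span the azine from C9 across to C8. C7-C2 drops to a single bond. C9-N3, C9-N11, N6-C8 and N10-C8 each drop to a single bond, while N3-N6 and N11-N10 each rise to a double bond. The one change: C7 bears a methylthio group in the methylthio member and a hydrogen in the hydrogen member, whose partner is plain ethylene. So the varied group sits directly on C7, an atom that gains a bond. Each product is bicyclic: bridgeheads C9 and C8 linked by three two-atom bridges, N3-N6, N11-N10 and C7-C2.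

Both members' barriers are counted from the separated molecules; no structure is optimised anew for either level: the geometries are those of B3LYP-D3(BJ)/def2-SVP; the kind of energy and the medium stay the same throughout: electronic energy, in the gas phase; a gap is called only where it is larger than 1.0 kcal/mol.

For the methylthio member the barrier at M06-2X/def2-TZVP is 14.5 kcal/mol, for the hydrogen member it is 11.2 kcal/mol: the two lie 3.3 kcal/mol apart, and the hydrogen member has the lower barrier.

At ωB97M-V/def2-TZVP the calculation gives 15.1 kcal/mol for the methylthio member and 12.3 kcal/mol for the hydrogen member; the gap is 2.8 kcal/mol, and the lower barrier is the hydrogen member's.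

The change from M06-2X/def2-TZVP to ωB97M-V/def2-TZVP moves the methylthio member's barrier by +0.6 kcal/mol and the hydrogen member's by +1.1 kcal/mol; the gap between the two, counted as the hydrogen member's barrier less the methylthio member's, changes from -3.3 kcal/mol to -2.8 kcal/mol, by 0.5 kcal/mol.

For the 319 pairs counted in this class, which 277 reactions make up, 0.4 kcal/mol is the median size of a barrier's move and 0.2 kcal/mol that of a gap's; eight of ten gaps move by 0.5 kcal/mol or less; where the gap is called at M06-2X/def2-TZVP, in 208 pairs, the order holds at ωB97M-V/def2-TZVP in 192, turns in none and is too close to call in 16; this pair is among those counted.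

As for a further pair of this class, the estimate of the gap at ωB97M-V/def2-TZVP is the gap at M06-2X/def2-TZVP, to within 0.5 kcal/mol in eight cases of ten; a barrier by itself moves by 0.4 kcal/mol in the median, at least twice as far as a gap (0.2 kcal/mol); what is counted is what the change of level does to a pair's gap, not the error of either level.

This pair's own move of the gap, 0.5 kcal/mol, lies within the 0.5 kcal/mol that covers eight cases of ten; the hydrogen member has the lower barrier at M06-2X/def2-TZVP and at ωB97M-V/def2-TZVP alike: the order holds.

How often such an estimate holds was counted on some computed cases of the class; for further cases it may hold less often.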